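What does the ring of atoms in which the bonds change look like in `C[C:9](=[CH2:1])[CH2:2][O:7][S@:3](=O)c1cccc([N+](=O)[O-])c1>>C[C:9]([CH2:1][S:3](=O)(c1cccc([N+](=O)[O-])c1)=[O:7])=[CH2:2]`, and how high is the barrier of this step?

At the saddle point the reacting atoms form a ring of five atoms: C1, C9, C2, O7 and S3.

As drawn, from left to right, this step is a [2,3] rearrangement of an allyl sulfinate to an allyl sulfone.

The reactant `[CH2:1]=[C:9](C)[CH2:2][O:7][S@:3](=O)c1cccc([N+](=O)[O-])c1` is the sulfinate: S3 bears a doubly bonded oxygen, the single bond to O7 and a benzene ring, and it is drawn as a stereocentre with a defined configuration. On that benzene ring a nitro group stands meta to the sulfur. O7 leads to the methylene carbon C2, and C2 is joined to C9. C9 carries a methyl group and a double bond to the terminal methylene C1. S3 and C1 are the two ends of this chain, and the reactant has no bond between them.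

The step makes one new bond and breaks one: C1-S3 forms and C2-O7 breaks. Within the chain, C1-C9 drops to a single bond, C9-C2 rises to a double bond and O7-S3 rises to a double bond.

In the sulfone `[CH2:2]=[C:9](C)[CH2:1][S:3](=O)(=[O:7])c1cccc([N+](=O)[O-])c1`, S3 bears two doubly bonded oxygens, the benzene ring and C1, and it is drawn with no stereocentre; C1 is now a methylene between C9 and S3, and C2 is the terminal methylene.

Measured from the reactant at its lowest located minimum, the two barriers share one level, B3LYP-D3(BJ)/def2-SVP in the gas phase, which also gave geometries and harmonic frequencies; in this class one molecule passes through the saddle point.

The energy that vibrations keep at absolute zero, the zero-point energy, differs between starting point and saddle point: that difference is added to the electronic barrier.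

-1.4 kcal/mol: that is the correction of this step, whose barrier is 36.7 kcal/mol in electronic energy and 35.3 kcal/mol with zero-point energy.

-1.2 kcal/mol is the median correction over 98 of the class's steps, and -1.5 kcal/mol to -0.9 kcal/mol holds four in five of them; the step told here lies inside that range.

With 1.2 kcal/mol taken off, the electronic barrier met the barrier with zero-point energy within 0.3 kcal/mol in at least four of five counted steps; the same serves for a further step of the class.

Here: 35.5 kcal/mol with the median correction, 35.3 kcal/mol by the calculation: 0.2 kcal/mol apart, inside the margin.

How often such an estimate holds was counted on some computed cases of the class; for further cases it may hold less often.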